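I start with the drawing: `CCOC(=O)[C:5]1=[CH:1][C:6](=O)[C@@H:7]1C>>CCOC(=O)/[C:5]([CH:1]=[C:6]=O)=[CH:7]/C`. The reactant has a four-membered ring. I walk round it: C5, C1, C6, C7. C5 carries the ethyl ester group. C1 carries one hydrogen. C6 is the ring carbonyl carbon, with its oxygen outside the ring. C7 carries a methyl group and one hydrogen. So the ester group and the methyl group sit on neighbouring ring atoms, and C7 lies next to the carbonyl carbon.

Now the product. The ring is gone. C6 now has double bonds to C1 and to its oxygen. C5 keeps the ester group and has a double bond to C7.

As drawn, from left to right, this step is an electrocyclic ring opening of a cyclobutenone to a vinylketene.

I list the changes. C6-C7 breaks. C1-C5 drops to a single bond. C6-C1 rises to a double bond. C5-C7 rises to a double bond. That settles the drawing, and I have my questions. How long is C6-C7 at the saddle point? How far has each of these bonds come there? Does charge shift between C6 and C7 as they part? Where does the saddle point lie between the two ends? How high is it, and where does the step end?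

I take the breaking bond. The calculation has C6-C7 at 1.57 Å at the reactant end of the path, and then C6-C7 at 2.09 Å at the transition state.

Next, the bond orders. The charges are IAO charges and the bond orders are of Wiberg's kind, in the IAO basis, at B3LYP-D3(BJ)/def2-SVP. The breaking bond comes out as C6-C7 with a bond order of 0.43 at the transition state. C6-C7 stands at 57% of its change in bond order.

What of the other three bonds? The optimised structure has C6-C1 with a bond order of 1.33, C5-C7 with a bond order of 1.29 and C1-C5 with a bond order of 1.39.

On to the two ends of the breaking bond. For the carbonyl carbon I note a charge of 0.38 e on C6 at the reactant end of the path and a charge of 0.39 e on C6 at the transition state. For its partner I note a charge of -0.14 e on C7 at the reactant end of the path and a charge of -0.18 e on C7 at the transition state.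

Where does this place the saddle point? The saddle point is central. Is there any pause along the way? Along the path the bonds change in one stage.

Now the height. Barriers are counted from the minimum at the reactant end of the path; unless something else is named they are given in electronic energy, in the gas phase, at ωB97M-V/def2-TZVP//B3LYP-D3(BJ)/def2-SVP. The climb comes out as a barrier of 31.6 kcal/mol in electronic energy above the minimum at the reactant end of the path at ωB97M-V/def2-TZVP//B3LYP-D3(BJ)/def2-SVP in the gas phase.

Where does the step end? I close it with a -4.7 kcal/mol reaction energy in electronic energy between the minima at the two ends of the path at ωB97M-V/def2-TZVP//B3LYP-D3(BJ)/def2-SVP in the gas phase.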